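`[BH3-:1][NH3+:8].CCC[C:3](COC)=[O:9]`

The bonds to be made and broken all run among B1, N8, H8, H1, C3 and O9 in this drawing: `[BH3-:1][NH3+:8].CCC[C:3](COC)=[O:9]>>[BH2:1][NH2:8].CCC[C@@H:3](COC)[OH:9]`. On the left stands ammonia borane, a boron and a nitrogen joined by B1-N8 in a single molecule, with a negative formal charge on B1 and a positive one on N8. Three hydrogens sit on each end, H1 among those on B1 and H8 among those on N8. Its partner is a ketone with C3 as the carbonyl carbon and O9 as the carbonyl oxygen. C3 carries a propyl chain on one side and a methoxymethyl group on the other, and each of these meets C3 through a methylene carbon. As drawn, everything happens in the same step. B1-H1 breaks and H1 moves onto the carbonyl carbon, where H1-C3 forms. H8-N8 breaks and H8 moves onto the carbonyl oxygen, where H8-O9 forms. C3-O9 drops to a single bond. What is new in the products is an alcohol whose C3 now bears the former H1 and whose O9 now bears the former H8, and a neutral boron-nitrogen molecule with two hydrogens left on B1 and two on N8.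

For this reaction's class there is a card (the numbers of one class's reactions, counted together), made from 41 reactions that we computed ourselves; as drawn, each is a transfer of two hydrogens from an amine borane to a carbonyl group; they all pair ammonia borane with an aldehyde whose formyl group stands on a saturated carbon, or a ketone, or an amine borane with formaldehyde, an aldehyde whose formyl group stands on a saturated carbon, or a ketone; they have 8 to 11 non-hydrogen atoms in all. All energies here are electronic, at ωB97M-V/def2-TZVP//B3LYP-D3(BJ)/def2-SVP in the gas phase, and a barrier is measured from the separated molecules. Eight of ten barriers of the card lie between 1.3 kcal/mol and 7.8 kcal/mol; the median is 3.4 kcal/mol. As an estimate for a member left out, the median of the others has a mean absolute error of 2.3 kcal/mol; for 46% of the members it lies within two kcal/mol. The estimate for this reaction is 3.4 kcal/mol: the median of the members beside it. Calculated, this reaction's barrier is 5.9 kcal/mol. Among the card's barriers this one lies inside the span that holds eight of ten. Estimate and calculation lie 2.5 kcal/mol apart, the estimate too low; on the mean the card errs by 2.3 kcal/mol, so this miss is about as large. At the saddle point, H8-O9 measures 1.31 Å to 1.44 Å in eight of ten of the card's reactions, 1.39 Å by the card's estimate and 1.31 Å in the calculation; H1-C3 measures 1.37 Å to 1.42 Å in eight of ten of the card's reactions, 1.40 Å by the card's estimate and 1.41 Å in the calculation; H8-N8 measures 1.11 Å to 1.18 Å in eight of ten of the card's reactions, 1.13 Å by the card's estimate and 1.18 Å in the calculation; B1-H1 measures 1.35 Å to 1.38 Å in eight of ten of the card's reactions, 1.36 Å by the card's estimate and 1.36 Å in the calculation.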